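What the forecaster could see was the pair of drawn structures, the bonds marked as changing, and the level and medium of the calculation; what it could not see was any energy, length or bond order. The reaction as given to it is `CC(O)[C:3]#[CH:2].[OH:9][NH:8][NH2:4]>>CC(O)[CH:3]=[CH2:2].[O:9]=[N:8][NH2:4]`. To fix names at the outset, partner A is `[NH2:4][NH:8][OH:9]`, which bears H9, N4, N8, O9 and H8, and partner B is `[CH:2]#[C:3]C(C)O`, which bears C2 and C3. Read from the drawing, two hydrogen atoms pass from one molecule to the other. C2-H9 forms and C3-H8 forms, while O9-H9 breaks and N8-H8 breaks. The oxygen and the nitrogen that give up these hydrogens are neighbours, and the two carbons that receive them are the two ends of the alkyne. The products are `C=CC(C)O` and `NN=O`.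

The forecaster pictured a cyclic double hydrogen transfer with a ring of reacting atoms that should cost nothing beyond the bending of the alkyne. It reasoned that the driving force would be large, since a weak bond between nitrogen and oxygen would be exchanged for a strong one and new bonds from carbon to hydrogen would be gained. The forecaster argued that this release of energy should pull the transition state forward, but that breaking two bonds at once and bending the alkyne should keep it from moving away from the middle of the path. Its guess for the position was therefore a central transition state, and the barrier was expected to be like that of related group-transfer reductions. The forecaster thought the oxygen-bound hydrogen the more acidic and the more polarised of the two. It expected H9 to stand about midway between O9 and C2, so that O9-H9 would be clearly stretched. The nitrogen-bound hydrogen was expected to move less, so that C3-H8 should still be long at the saddle point.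

The optimised saddle point is a genuine one, with a single imaginary frequency of 1028i cm-1; six of the seven named atoms form a ring there, and N4 stands outside it. The geometry comes up before the energy. On the carbon side, the calculation places C3-H8 at 1.59 Å at the transition state, against C3-H8 at 1.10 Å at the product end of the path. For this distance, the blind forecast of 1.48 Å for C3-H8 at the transition state came out 0.11 Å too short, which counts as a hit. The other new bond to carbon can be set beside it: C2-H9 at the transition state, 1.27 Å, is shorter than C3-H8, 1.59 Å. On the side of partner A, the hydroxyl bond starts with O9-H9 at 0.98 Å at the reactant end of the path, and the saddle point has O9-H9 at 1.34 Å at the transition state. The forecast of 1.25 Å for O9-H9 came out 0.09 Å too short, which counts as a hit. The remaining bond to hydrogen in partner A is found with N8-H8 at 1.11 Å.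

Lengths alone leave open how much bonding has been exchanged. On definitions, bond orders are Wiberg bond orders in the IAO basis and charges are IAO charges, at B3LYP-D3(BJ)/def2-SVP. For the transfer of H9, O9-H9 has covered 58% of the way to its product bond order at the transition state, and C2-H9 has covered 56% of the way to its product bond order. For the transfer of H8, N8-H8 has covered 21% of the way to its product bond order, and C3-H8 has covered 20% of the way to its product bond order. Over the whole set, the four forming and breaking bonds have made 39% of their change in bond order on average. As to where on the path the saddle point lies, the blind forecast that the transition state would be central does not hold: this is an early transition state.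

There remains the height of the barrier. The convention is stated once: the level is ωB97M-V/def2-TZVP//B3LYP-D3(BJ)/def2-SVP in the gas phase and the energies are given in electronic energy, unless something else is named; a barrier is counted from the complex of the two partners. The path between its two minima shows a reaction energy in electronic energy between the minima at the two ends of the path at ωB97M-V/def2-TZVP//B3LYP-D3(BJ)/def2-SVP in the gas phase that comes to -37.5 kcal/mol. The choice of functional matters for the barrier: the geometry level itself yields a barrier of 25.8 kcal/mol in electronic energy above the complex of the two partners at B3LYP-D3(BJ)/def2-SVP in the gas phase. A second functional in the triple-zeta basis returns a barrier of 38.7 kcal/mol in electronic energy above the complex of the two partners at M06-2X/def2-TZVP//B3LYP-D3(BJ)/def2-SVP in the gas phase. The reference value of this discussion is a barrier of 36.8 kcal/mol in electronic energy above the complex of the two partners at ωB97M-V/def2-TZVP//B3LYP-D3(BJ)/def2-SVP in the gas phase. Against that figure, the blind forecast of 24.0 kcal/mol for the barrier in electronic energy above the complex of the two partners at ωB97M-V/def2-TZVP//B3LYP-D3(BJ)/def2-SVP in the gas phase came out 12.8 kcal/mol too low.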